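`[F:5][C:3][F:7].CC(C)(OC(F)(F)F)[C:8]#[CH:1]`

Start with the groups at the reacting carbons: C3 bears the two fluorines F5 and F7 and no other atom, C1 bears one hydrogen, and C8 bears a carbon that carries two methyl groups and a trifluoromethoxy group: `[F:5][C:3][F:7].CC(C)(OC(F)(F)F)[C:8]#[CH:1]>>CC(C)(OC(F)(F)F)[C:8]1=[CH:1][C@@:3]1([F:5])[F:7]`. As drawn, from left to right, this step is an addition of a singlet carbene to an alkyne (a cyclopropene forms).

The carbene partner is difluorocarbene, `[F:5][C:3][F:7]`, and its carbon C3 has just its two bonds to fluorine. The alkyne partner, `[CH:1]#[C:8]C(C)(C)OC(F)(F)F`, is terminal, with C1 at the open end of the triple bond. The oxygen of the trifluoromethoxy group lies one carbon away from C8 and has no bond to a reacting atom. Two bonds form, C3-C1 and C3-C8, and both start from the carbene carbon. Each alkyne carbon receives one of them. No bond breaks as drawn. New in the product, `CC(C)(OC(F)(F)F)[C:8]1=[CH:1][C:3]1([F:5])[F:7]`, is a three-membered ring of C1, C8 and C3, in which C1-C8 is drawn double. C3 now bears two fluorines and two ring bonds, C1 bears its hydrogen and two ring bonds, and C8 bears the substituted carbon and two ring bonds.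

In this class two molecules meet at the saddle point; its barriers here are measured from the separated molecules, at B3LYP-D3(BJ)/def2-SVP, on that level's own geometries and harmonic frequencies, each gas ideal at 1 atm, 298.15 K. A free energy of activation holds more than the electronic barrier: the changes in zero-point energy and thermal enthalpy, and the entropy change times minus the temperature. The electronic barrier of this step, 5.1 kcal/mol, becomes 16.6 kcal/mol in free energy: the correction amounts to +11.5 kcal/mol. At the saddle point the two partners travel and tumble as one body; the free motion that is lost shows in the entropy term, +11.2 kcal/mol by itself. +11.8 kcal/mol is the median correction over 94 of the class's steps, and +10.5 kcal/mol to +12.6 kcal/mol holds four in five of them; the step told here lies inside that range. For a further step of the class: its electronic barrier plus 11.8 kcal/mol, margin 1.3 kcal/mol: enough in at least four of five counted steps. 5.1 kcal/mol plus 11.8 kcal/mol makes 16.9 kcal/mol; computed: 16.6 kcal/mol; the gap, 0.3 kcal/mol, lies inside the margin.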